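`FC(F)[C:1]1=[CH:5][C:4](=[O:2])[C:6](=[O:8])[O:3]1>>FC(F)[C:1]([CH:5]=[C:4]=[O:2])=[O:3].[C-:6]#[O+:8]`

`c1cc([C:1]2=[CH:5][C:4](=[O:2])[C:6](=[O:8])[O:3]2)co1>>c1cc([C:1]([CH:5]=[C:4]=[O:2])=[O:3])co1.[C-:6]#[O+:8]`

Each of the two reactions drawn here, read from left to right, is a loss of carbon monoxide from a furan-2,3-dione to an alpha-oxoketene.

What stays the same in the difluoromethyl member and the 3-furyl member is the whole reacting core. Each starts from a five-membered ring of C1, C5, C4, C6 and O3. C4 and C6 are neighbouring ring carbonyl carbons, C4 carrying O2 and C6 carrying O8, while C5 bears a hydrogen and is joined to C1 by a double bond. In both reactions O3-C6 and C6-C4 break, and no bond forms between atoms that were unbonded. C6 departs with O8 as carbon monoxide, and C6-O8 rises to a triple bond. The other ring atoms open into a chain: C1-O3 rises to a double bond, C5-C1 drops to a single bond, and C4-C5 rises to a double bond, which completes the ketene unit of C5, C4 and O2. The one group that is changed stands on C1: a difluoromethyl group in the difluoromethyl member, a 3-furyl group in the 3-furyl member. C1 keeps its three neighbours and is bonded to O3, an atom of a breaking bond. The group's own atoms belong to none of these bonds. Each member gives carbon monoxide and an alpha-oxoketene that carries the group on its ketone carbon, C1.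

For either member a barrier is the height above the reactant at its lowest located minimum; the kind of energy and the level stay the same throughout: electronic energy, at B3LYP-D3(BJ)/def2-SVP; two barriers that lie 1.0 kcal/mol or less apart count as too close to call; each structure is the one optimised in the gas phase, with the solvent model added by a single-point calculation.

In the gas phase one finds a barrier of 23.9 kcal/mol for the difluoromethyl member and of 28.2 kcal/mol for the 3-furyl member: the difluoromethyl member has the lower barrier, by 4.3 kcal/mol.

The difluoromethyl member's barrier stands at 25.4 kcal/mol and the 3-furyl member's at 30.1 kcal/mol in a conductor-like polarizable continuum model of toluene, a gap of 4.7 kcal/mol with the difluoromethyl member as the lower.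

The barriers move by +1.5 kcal/mol for the difluoromethyl member and by +1.9 kcal/mol for the 3-furyl member between the gas phase and the conductor-like model of toluene; the gap, the 3-furyl member's barrier less the difluoromethyl member's, goes from +4.3 kcal/mol to +4.7 kcal/mol: a move of 0.4 kcal/mol.

For the 345 pairs counted in this class, which 238 reactions make up, a barrier's move has a median size of 1.6 kcal/mol, a gap's move one of 0.2 kcal/mol, and eight of ten gaps move by no more than 0.5 kcal/mol; the order that is called in the gas phase, in 196 pairs, stands in the conductor-like model of toluene in 185, is turned round in none and is too close to call in 11; the count takes in this pair too.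

If a further pair of this class is in question, take the gap in the gas phase as the estimate of the gap in the conductor-like model of toluene, usually to within 0.5 kcal/mol; a barrier by itself moves by 1.6 kcal/mol in the median, at least twice as far as a gap (0.2 kcal/mol); how true the continuum model is lies outside these numbers.

Here the gap moves by 0.4 kcal/mol, which is within the allowance of 0.5 kcal/mol; the difluoromethyl member has the lower barrier in the gas phase and in the conductor-like model of toluene alike: the order holds.

How often such an estimate holds was counted on some computed cases of the class; for further cases it may hold less often.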